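I begin with what the forecaster could see. It had the drawn structures, the list of changing bonds, and the question. It had no number of the calculation.

I read the structures myself. The reactant is `C[C:6]#[C:8]C[CH:9](O)[CH2:5][CH3:3]`. The products are `C/[CH:6]=[C:8]1\C[CH:9]1O` and `[CH2:3]=[CH2:5]`. Two bonds form and two bonds break. C6-H3 forms. C9-C8 forms. C3-H3 breaks. C9-C5 breaks. The reacting atoms form a ring of six at the saddle point. In the product C9, C8 and one methylene carbon make a three-membered ring, and C9 bears the hydroxyl group. C3 and C5 belong to the two-carbon product.

Now the forecaster's reasoning. The forecaster reasoned that the hydrogen sits on a plain alkyl carbon and would be reluctant to leave. The forecaster judged the breaking carbon-carbon bond to be an ordinary one with nothing to weaken it. It reasoned that closing a small ring with a double bond outside it should be costly, and that this cost would show at the saddle point. The forecaster thought the hydroxyl group and the methyl group could help only weakly. It expected the products to lie above the reactant, so it expected a late transition state. There C9-C5 should be stretched and H3 should sit nearer to C6 than to C3. From this the forecaster guessed a barrier, a C6-H3 length and a C9-C5 length.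

I turn to the calculation, geometry before energy. The saddle point shows lengths of 1.25 Å for C6-H3 and 2.12 Å for C9-C8 and 1.49 Å for C3-H3 and 2.34 Å for C9-C5 at the transition state.

How far has each bond come? A convention is needed: bond orders are Wiberg bond orders in the IAO basis and charges are IAO charges, at B3LYP-D3(BJ)/def2-SVP on the data set's geometries. On the hydrogen transfer: C6-H3 has made 59% of its change in bond order at the transition state, and C3-H3 has made 64% of its change in bond order. On the carbon skeleton: C9-C8 has made 39% of its change in bond order, and C9-C5 has made 59% of its change in bond order. On the four as a group: the four forming and breaking bonds have made 55% of their change in bond order on average. The calculation also gives a synchronicity of 0.90 at the transition state.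

The two remaining bonds of the six-membered ring come next. The calculation gives a bond order of 1.48 for C5-C3 at the transition state and a bond order of 2.23 for C8-C6.

Now I need energies. One convention for them: what follows is electronic energy at B3LYP-D3/TZVP in the gas phase wherever nothing else is named, with each barrier counted from the reactant as the data set optimised it on its own. The RGD1 data set reports no path followed from this saddle point at a DFT level; it assigned the saddle point to this reaction with a trained classifier; the energies, at B3LYP-D3/TZVP, are the set's own, and the bond orders and charges are ours, at B3LYP-D3(BJ)/def2-SVP on the set's geometries. The calculation gives a 102.4 kcal/mol barrier in electronic energy at B3LYP-D3/TZVP in the gas phase (above the reactant as the data set optimised it on its own). Between the two sides it gives a reaction energy of 36.2 kcal/mol in electronic energy at B3LYP-D3/TZVP in the gas phase (between the molecules of the two sides, each as the data set optimised it on its own). For the way back it gives a reverse barrier of 66.3 kcal/mol in electronic energy at B3LYP-D3/TZVP in the gas phase (above the separate products, each as the data set optimised it on its own).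

I take the verdicts one at a time. On the barrier: the blind forecast of 58.0 kcal/mol for the barrier in electronic energy at B3LYP-D3/TZVP in the gas phase (above the reactant as the data set optimised it on its own) came out 44.4 kcal/mol too low. On the position of the saddle point: the blind forecast that the transition state would be late does not hold: this is a central transition state. On the forming bond to hydrogen: the blind forecast of 1.42 Å for C6-H3 at the transition state came out 0.17 Å too long. On the breaking carbon-carbon bond: the forecast of 2.15 Å for C9-C5 came out 0.19 Å too short.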